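Which bonds have to be made and which have to be broken in `C[C:1]#[N+:6][N-:9][C:5](c1cccnc1)=[O:7]>>C[c:1]1[n:6][n:9][c:5](-c2cccnc2)[o:7]1`? As drawn, from left to right, this step is a ring closure of an N-acyl nitrile imine to a 1,3,4-oxadiazole. One bond has to be made, C1-O7, and none has to be broken. What do you see in the reactant? You see an open chain of atoms: C1 carries a methyl group and is triple-bonded to N6, N6 is bonded to N9, and N9 is bonded to the carbonyl carbon C5. Besides its double bond to O7, C5 carries a pyridine ring, joined through the ring carbon next but one to the ring nitrogen. N6 bears a formal positive charge and N9 a formal negative charge. What do you see in the product? C1, N6, N9, C5 and O7 make up a five-membered ring, with O7 between C1 and C5, and the formal charges are gone. Write that ring with alternating single and double bonds, and you can read off the remaining changes. C5-O7 drops to a single bond, N9-C5 rises to a double bond, and C1-N6 drops to a double bond. Every structure stays as optimised in the gas phase; a solvent model changes the energy alone; barriers are heights above the reactant at its lowest located minimum; barriers are told in electronic energy, at B3LYP-D3(BJ)/def2-SVP. This step's barrier stands at 7.0 kcal/mol in the gas phase and at 7.9 kcal/mol in a conductor-like polarizable continuum model of toluene: a change of +0.9 kcal/mol. Among the steps counted for the class, 134 in all, eight of ten shifts lie from +0.3 kcal/mol to +1.0 kcal/mol, around a median of +0.8 kcal/mol; this step, itself counted, lies within that span. With a further step of the class in view, to get the barrier in the conductor-like model of toluene, add 0.8 kcal/mol to the one in the gas phase; the margin on that is 0.5 kcal/mol (so far does the span reach from its median); such a margin leaves the continuum model's own error aside; the margin of this class is larger than half of its median shift (0.5 kcal/mol against 0.8 kcal/mol): in eight of ten counted steps the barrier shifts the same way, by +0.3 kcal/mol at one end and +1.0 kcal/mol at the other. This step's barrier by the rule is 7.0 kcal/mol plus 0.8 kcal/mol, which is 7.8 kcal/mol, beside 7.9 kcal/mol computed in the conductor-like model of toluene, a distance of 0.1 kcal/mol, inside the margin; without the 0.8 kcal/mol of the rule the gap is 0.9 kcal/mol.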